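`CC1[C:9](=O)[CH:3]1[CH:6]=[C:7]=O`

Look at the ring of four atoms in which the bonds change at the saddle point: C9, C3, C6 and C7. You can trace them in the labelled reaction, `CC1[C:9](=O)[CH:3]1[CH:6]=[C:7]=O>>CC1[C:9](=O)[C:7](=O)[CH:6]=[CH:3]1`. The reactant `CC1[C:9](=O)[CH:3]1[CH:6]=[C:7]=O` carries a three-membered ring that holds a carbonyl carbon, C9, and next to it the carbon C3. From C3 hangs a side chain, C6 and then C7, and C7 ends in an oxygen.

What has to happen to reach the product `CC1[CH:3]=[CH:6][C:7](=O)[C:9]1=O`? Read it off the drawings. C9-C3 breaks, and that opens the small ring. C9-C7 forms, and with it a new ring closes. C6-C3 rises to a double bond, and C7-C6 drops to a single bond. What you get is a five-membered ring with two carbonyl groups side by side, on C9 and C7.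

Now to the energies, and you need a convention for them. Note that barriers are counted from the minimum at the reactant end of the path; unless something else is named they are given in electronic energy, in the gas phase, at B3LYP-D3(BJ)/def2-SVP. The saddle point and the minima on both sides of it were optimised at B3LYP-D3(BJ)/def2-SVP; every other level is a single point on those structures. How high is the barrier at the geometry's own level? What does it come to when the dispersion term is left out? What does the third level say?

Take the barriers one level after another. For the geometry's own level the calculation finds a 40.0 kcal/mol barrier in electronic energy above the minimum at the reactant end of the path at B3LYP-D3(BJ)/def2-SVP in the gas phase. Leave the dispersion term out and you have a 40.9 kcal/mol barrier in electronic energy above the minimum at the reactant end of the path at B3LYP/def2-SVP//B3LYP-D3(BJ)/def2-SVP in the gas phase. The third level yields a 43.2 kcal/mol barrier in electronic energy above the minimum at the reactant end of the path at ωB97M-V/def2-TZVP//B3LYP-D3(BJ)/def2-SVP in the gas phase.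

And the reaction energies? In the same order of levels, you begin with a reaction energy in electronic energy between the minima at the two ends of the path at B3LYP-D3(BJ)/def2-SVP in the gas phase that comes to -39.9 kcal/mol. Next comes a reaction energy in electronic energy between the minima at the two ends of the path at B3LYP/def2-SVP//B3LYP-D3(BJ)/def2-SVP in the gas phase that comes to -38.4 kcal/mol. Then there is a reaction energy in electronic energy between the minima at the two ends of the path at ωB97M-V/def2-TZVP//B3LYP-D3(BJ)/def2-SVP in the gas phase that comes to -39.4 kcal/mol.

Only now the shifts of the barrier. On the dispersion term, at B3LYP-D3(BJ)/def2-SVP, in electronic energy, the D3(BJ) dispersion term moves the barrier, counted from the minimum at the reactant end of the path, by 0.9 kcal/mol, which counts as about the same. As for the third level, going from B3LYP-D3(BJ)/def2-SVP to ωB97M-V/def2-TZVP//B3LYP-D3(BJ)/def2-SVP, in electronic energy in the gas phase, raises the barrier, counted from the minimum at the reactant end of the path, by 3.2 kcal/mol.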